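`[CH3:6][OH:8].C[C:5](C)=[N:1]c1ccc(Br)cc1`

Two methyl groups sit on the imine carbon C5 and a para-bromophenyl ring sits on the imine nitrogen N1, in the reaction as drawn: `[CH3:6][OH:8].C[C:5](C)=[N:1]c1ccc(Br)cc1>>[CH2:6]=[O:8].C[CH:5](C)[NH:1]c1ccc(Br)cc1`. As drawn, from left to right, this step is an uncatalysed transfer of two hydrogens from an alcohol to an imine. On the left stand methanol and the imine. In methanol, C6 carries three hydrogens, H6 among them, and is bonded to O8, which carries H8. In the imine, neither C5 nor N1 carries a hydrogen, and the two atoms are joined by a double bond. On the right stand formaldehyde and an amine. Formaldehyde has C6 with two hydrogens and O8 with none. In the amine, C5 carries the former H6 beside its two methyl groups, which makes an isopropyl group on nitrogen, and N1 carries the former H8 beside its ring. H6 passes from C6 to C5: H6-C6 breaks and H6-C5 forms. H8 passes from O8 to N1: O8-H8 breaks and H8-N1 forms. Both hydrogens leave the two ends of one bond of methanol and arrive at the two ends of one bond of the imine. C6-O8 rises to a double bond, and C5-N1 drops to a single bond. All energies are electronic energies in the gas phase; reaction energies are differences between the separate, relaxed molecules of the two sides; both levels are run on one set of geometries, from B3LYP-D3(BJ)/def2-SVP. This step's reaction energy is -2.6 kcal/mol at B3LYP-D3(BJ)/def2-SVP and 0.1 kcal/mol at ωB97M-V/def2-TZVP; that is a shift of +2.7 kcal/mol; the reaction energy's sign turns between the two levels. Among the 168 steps counted for this class, the median shift is +1.7 kcal/mol, with eight of ten between +0.2 kcal/mol and +2.8 kcal/mol; this step is among those counted and lies inside that span. For a further step in this class, the reaction energy at ωB97M-V/def2-TZVP is estimated as the one at B3LYP-D3(BJ)/def2-SVP plus 1.7 kcal/mol, give or take 1.5 kcal/mol, that span's farthest reach from its median; the margin tells how well the one level can stand in for the other in this class, not how accurate either is. Applied to this step, the rule turns -2.6 kcal/mol into -0.9 kcal/mol (plus 1.7 kcal/mol); at ωB97M-V/def2-TZVP the calculation gives 0.1 kcal/mol; the two values lie 1.0 kcal/mol apart, inside the margin.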